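Let us put the structure on the board, `[CH:8](=[O:6])[CH2:9][CH2:7][NH2:1]`, and begin where the forecaster began. On seeing it, the forecaster pictured a single fragmentation in which a small ring of reacting atoms would have to carry a hydrogen between two positions that sit close together in the chain. The forecaster reasoned that such a small ring would force a bent transfer, and that this should cost energy.

What we can read off the drawing ourselves is plain enough. H8 sits on the aldehyde carbon C8, which carries O6 and is bonded to C9. C9 is bonded to C7, and C7 bears the amino nitrogen N1. On the product side we have three molecules, `[C-:8]#[O+:6]`, `[CH2:9]=[CH2:7]` and `[NH3:1]`. Comparing the two drawings, N1-H8 forms. C8-H8 breaks, C7-N1 breaks and C9-C8 breaks. C7-C9 rises to a double bond. The reacting atoms H8, C8, C9, C7 and N1 make a ring of five.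

Now the rest of the forecaster's argument. The forecaster counted three sigma bonds given up against one new sigma bond and one new pi bond, and it reasoned that the tightening of the carbon-oxygen bond would not make up the difference. The forecaster judged the aldehyde hydrogen to be a poor thing to hand over, and it thought the amino group should be a reluctant leaving group from a saturated carbon. From all this the forecaster expected a barrier beyond those of ordinary pericyclic steps. The forecaster also concluded that the products would be less bound than the reactant, and it inferred that the transition state should therefore be late. In the forecaster's view C9-C8 would be much stretched there, and H8 was expected to sit close to N1 at a distance somewhat beyond that of a finished bond.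

Before we write any number next to these guesses, we say where the numbers come from.

The saddle point and the energies are the RGD1 data set's: electronic energies at B3LYP-D3/TZVP in the gas phase, each side as the set optimised it, each molecule on its own. The set assigned the saddle point to this reaction with a trained classifier and reports no path followed from it at a DFT level. Bond orders (Wiberg, IAO basis) and IAO charges are ours, at B3LYP-D3(BJ)/def2-SVP on the set's geometries.

We look at the geometry of the five-membered ring. The saddle point shows 1.10 Å for N1-H8 and 1.70 Å for C8-H8 and 1.69 Å for C7-N1 and 1.99 Å for C9-C8 at the transition state. Next we ask how much bonding stands behind those distances. For the hydrogen, the calculation gives a bond order of 0.66 for N1-H8 and a bond order of 0.25 for C8-H8. For the heavy-atom bonds it gives a bond order of 0.73 for C7-N1 and a bond order of 0.58 for C9-C8. Expressed as shares of each bond's change: N1-H8 has made 70% of its change in bond order, and C8-H8 has made 72% of its change in bond order. For the other two bonds: C7-N1 has made 29% of its change in bond order, and C9-C8 has made 42% of its change in bond order. Setting the hydrogen against the skeleton: N1-H8 is further along than C7-N1 at the transition state, and at the transition state, C9-C8 is less advanced than C8-H8. Over the whole set, on average the four forming and breaking bonds stand at 53% of their change in bond order at the transition state.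

The charges are worth a line on the board as well. The calculation puts H8 with a charge of 0.26 e and N1 with a charge of -0.42 e. On the carbon chain we find C9 with a charge of -0.46 e and C7 with a charge of -0.13 e.

Now the energies. The calculation gives a 66.7 kcal/mol barrier above the reactant. For the balance of the two sides it gives a 19.4 kcal/mol reaction energy. For the way back we have a 47.3 kcal/mol reverse barrier above the separate products.

That leaves the verdicts, item by item. On the height of the barrier: the blind forecast of 70.0 kcal/mol for the barrier came out 3.3 kcal/mol too high. On the new bond to nitrogen: the blind forecast of 1.40 Å for N1-H8 at the transition state came out 0.30 Å too long. On the carbon-carbon bond next to the carbonyl group: the forecast of 2.15 Å for C9-C8 came out 0.16 Å too long. On the position of the saddle point: the blind forecast that the transition state would be late does not hold: this is a central transition state.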